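Notes to self, for rereading later. The first reaction is `C[O:4]/[C:3](O)=[C:11](/N)[C:7]#N>>C[O:4][C:7]#N.N[C:11]#[C:3]O` and the second reaction is `C[NH:6][C:10]#N.[O:2]=[N:13][NH2:1]>>C[NH:6][N+:13]([O-:2])([C:10]#N)[NH2:1]`. Between the substituted alkene that splits into two molecules and the pair of small molecules that joins into one, which has the higher barrier in electronic energy, which has the higher barrier in free energy, and are those the same reaction?

Start with the left side of the first reaction, `C[O:4]/[C:3](O)=[C:11](/N)[C:7]#N`. It is one molecule, an alkene, and every position on its double bond is taken. One alkene carbon, C3, bears a hydroxyl group and a methoxy group whose oxygen is O4. The other alkene carbon, C11, bears an amino group and a cyano group whose carbon is C7. Nothing in the drawing carries a formal charge. The right side holds two molecules. One is `C[O:4][C:7]#N`: the methyl group still sits on O4, and O4 now sits directly on the cyano carbon C7. The other is `N[C:11]#[C:3]O`, a two-carbon chain with a triple bond, the amino group on C11 and the hydroxyl group on C3.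

Now the bonds, one at a time. O4-C7 forms. C11-C7 breaks. C3-O4 breaks. So one bond forms and two break: the methoxy group comes off one alkene carbon, the cyano group comes off the other, and the two end up bonded to each other in a new molecule. C3-C11 is drawn double on the left and triple on the right. The hydroxyl group and the amino group are bystanders in the drawing, each ending on the carbon that bore it at the start. At the transition state the reacting atoms form a ring of four atoms. What is there at the end that was not there at the start: a carbon-carbon triple bond, an oxygen on a cyano carbon, and a second molecule.

On to the second reaction. Its left side holds two molecules. One is `C[NH:6][C:10]#N`, methylcyanamide: N6 bears a methyl group and a hydrogen, and it sits on the cyano carbon C10. The other is `[O:2]=[N:13][NH2:1]`, a nitroso molecule: N13 is double-bonded to O2 and single-bonded to the amino nitrogen N1. The right side is one molecule, `C[NH:6][N+:13]([O-:2])([C:10]#N)[NH2:1]`. Its N13 bears four groups: the methylamino group through N6, the cyano group through C10, the amino group through N1, and O2. N13 carries a formal plus charge and O2 a formal minus charge, while neither molecule on the left carries a formal charge.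

Bond by bond again. C10-N13 forms. N6-N13 forms. N6-C10 breaks. So two bonds form and one breaks, and N13 ends between N6 and C10, bonded to both. N13-O2 drops to a single bond. The methyl group on N6 and the triple bond of the cyano group are drawn unchanged. At the transition state three of the five labelled atoms form a ring, and a bond that changes lies outside it. What is there at the end that was not there at the start: one molecule in place of two, a nitrogen with four groups on it, and a pair of formal charges.

Now the two drawings beside each other. Each holds a cyano group that changes its partner: in the first reaction it moves from a carbon to an oxygen, in the second from one nitrogen to another. The triple bond of the cyano group is drawn intact on both sides of both reactions, and each reaction carries a methyl group along unchanged. From there they part ways. The first reaction goes from one molecule to two and builds a carbon-carbon triple bond; the second goes from two molecules to one and builds a nitrogen with four groups. The first has no formal charges anywhere in the drawing, the second ends with two. The counts are mirror images: one bond forming and two breaking in the first, two forming and one breaking in the second. They share no molecule.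

Side by side, two molecules go into the second reaction, one into the first reaction; in neither is a hydrogen among the atoms whose bonds form or break.

All barriers here stand at ωB97M-V/def2-TZVP on geometries from B3LYP-D3(BJ)/def2-SVP in the gas phase; the first reaction's barriers are counted from the minimum at the reactant end of the path, the second's from the separated molecules. A frequency calculation at B3LYP-D3(BJ)/def2-SVP gives the zero-point and thermal terms; the temperature is 298.15 K.

The first reaction's barrier in kcal/mol: electronic energy 91.7; with zero-point energy 89.6; enthalpy 89.3; free energy (harmonic, 1 atm) 90.0; free energy (low modes after Grimme, 1 M) 89.9. From electronic energy to free energy, the second reaction's barrier in kcal/mol reads 85.9 (electronic energy), 86.4 (zero-point energy added), 85.6 (enthalpy), 98.4 (free energy, harmonic, 1 atm), 96.7 (free energy, low modes after Grimme, 1 M).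

Left side of the drawings again: a lone alkene in the first reaction, a pair of molecules in the second. At 298.15 K a move of the standard state from 1 atm to 1 M takes 1.9 kcal/mol (RT ln 24.46) off a free-energy barrier where two molecules become one saddle point, as in the second reaction; where one species goes in, as in the first reaction, it changes nothing. What is left of the last step once the standard state is set aside, about -0.1 in the first reaction and about +0.1 kcal/mol in the second, is the low modes' treatment after Grimme.

For the splitting alkene and the joining pair, in electronic energy the first reaction's barrier is the higher by 5.8 kcal/mol; in free energy (low modes after Grimme, 1 M) the second reaction's is, by 6.8 kcal/mol: the order has turned round. The first reaction takes one molecule to two, and the second takes two molecules to one. Step by step, the first reaction's barrier less the second's changes by -2.6 with zero-point energy, by +0.5 on the way to enthalpy, by -12.1 on the way to free energy and by +1.6 kcal/mol in the last step: together -12.6 kcal/mol, from +5.8 kcal/mol in electronic energy to -6.8 kcal/mol in free energy (low modes after Grimme, 1 M). The largest of the four parts is that of the step to free energy; the step to free energy and the last step pull against each other.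

With the lone alkene on one side and the meeting molecules on the other, going from enthalpy to free energy (harmonic, 1 atm) moves the second reaction's barrier by +12.8 and the first reaction's by +0.7 kcal/mol: the second reaction's step is the higher by 12.1 kcal/mol.

The alkene is one molecule that is still one structure at its saddle point. The first reaction: translation 0.0, rotation 0.0, vibrations +0.7 kcal/mol: together the step of +0.7 kcal/mol from enthalpy to free energy (harmonic, 1 atm). Methylcyanamide and the nitroso molecule are two molecules that are one structure at the saddle point. The second reaction: translation +10.6, rotation +5.0, vibrations -2.8 kcal/mol: together the step of +12.8 kcal/mol from enthalpy to free energy (harmonic, 1 atm). Across the two drawings, of the two steps from enthalpy to free energy, the motion of whole molecules (translation and rotation) gives +15.6 in the second reaction and 0.0 kcal/mol in the first reaction: in the second reaction the vibrations give back a part of what the lost motion costs.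

For the alkene and the meeting molecules, the step from enthalpy to free energy is the higher for the reaction from two molecules, as in 100 of 100 pairs of this kind. Where two molecules must meet, the saddle point has less freedom of motion than the separate molecules; the entropy lost, times the temperature, adds to the free-energy barrier.

Taking the alkene and the meeting molecules one at a time, the step that moves the barrier most is the step from electronic energy to electronic energy with zero-point energy in the first reaction (-2.1 kcal/mol) and the step from enthalpy to free energy (harmonic, 1 atm) in the second (+12.8 kcal/mol).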